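How high is the barrier of this step, and how far does that number differ from one level of theory to another?

Let us begin with the structures. `CCC[C:5]#[N+:7][S-:1].CC/[CH:4]=[N:3]/C>>CCC[C:5]1=[N:7][S:1][N:3](C)[C@H:4]1CC` On the left, C5 carries a propyl chain and is triply bonded to N7, which bears the positive formal charge; N7 is joined to S1, which bears the negative one. In the other partner, C4 carries an ethyl group and one hydrogen, and N3, doubly bonded to C4, carries a methyl group. Reading across the arrow, two bonds form: C5-C4 and S1-N3. C4-N3 drops to a single bond, and C5-N7 is drawn double on the right. The product has a five-membered ring of C5, N7, S1, N3 and C4.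

The step drawn here, read from left to right, is a 1,3-dipolar cycloaddition of a nitrile sulfide to an imine. This way round is one of two ways in which these two partners could add; calculation alone does not settle which way such partners take in an experiment.

The saddle point and the minima on both sides were optimised at B3LYP-D3(BJ)/def2-SVP, and every other level here is a single point on those geometries. So there are two questions to ask of each level. How high is the barrier, and what is the reaction energy? Unless the sentence names something else, read every energy as electronic energy at B3LYP-D3(BJ)/def2-SVP in the gas phase and every barrier as measured from the separated molecules. Our starting values are a barrier that comes to 12.6 kcal/mol in electronic energy above the separated molecules at B3LYP-D3(BJ)/def2-SVP in the gas phase and, for the whole step, a reaction energy of -27.3 kcal/mol in electronic energy between the separate, relaxed molecules of the two sides at B3LYP-D3(BJ)/def2-SVP in the gas phase.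

What comes out with another basis set? Take the basis sets one at a time. The calculation arrives at a barrier that comes to 13.2 kcal/mol in electronic energy above the separated molecules at B3LYP-D3(BJ)/6-31G(d)//B3LYP-D3(BJ)/def2-SVP in the gas phase. Its companion is a reaction energy of -26.4 kcal/mol in electronic energy between the separate, relaxed molecules of the two sides at B3LYP-D3(BJ)/6-31G(d)//B3LYP-D3(BJ)/def2-SVP in the gas phase. With B3LYP-D3(BJ)/def2-SVP as the reference, B3LYP-D3(BJ)/6-31G(d)//B3LYP-D3(BJ)/def2-SVP moves the barrier, counted from the separated molecules, by no more than 0.6 kcal/mol, in electronic energy in the gas phase: the two values count as about the same.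

Now the next basis set, which brings a barrier that comes to 15.5 kcal/mol in electronic energy above the separated molecules at B3LYP-D3(BJ)/def2-TZVP//B3LYP-D3(BJ)/def2-SVP in the gas phase. Beside it stands a reaction energy of -24.9 kcal/mol in electronic energy between the separate, relaxed molecules of the two sides at B3LYP-D3(BJ)/def2-TZVP//B3LYP-D3(BJ)/def2-SVP in the gas phase. With B3LYP-D3(BJ)/def2-SVP as the reference, B3LYP-D3(BJ)/def2-TZVP//B3LYP-D3(BJ)/def2-SVP gives a barrier, counted from the separated molecules, that is 2.9 kcal/mol higher, in electronic energy in the gas phase.

What about other functionals? Two remain, and we can take them in turn. The first of them yields a barrier that comes to 14.2 kcal/mol in electronic energy above the separated molecules at PBE0-D3(BJ)/def2-TZVP//B3LYP-D3(BJ)/def2-SVP in the gas phase. For the whole step there is a reaction energy of -34.7 kcal/mol in electronic energy between the separate, relaxed molecules of the two sides at PBE0-D3(BJ)/def2-TZVP//B3LYP-D3(BJ)/def2-SVP in the gas phase. With B3LYP-D3(BJ)/def2-SVP as the reference, PBE0-D3(BJ)/def2-TZVP//B3LYP-D3(BJ)/def2-SVP gives a barrier, counted from the separated molecules, that is 1.6 kcal/mol higher, in electronic energy in the gas phase.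

The last single point yields a barrier that comes to 20.0 kcal/mol in electronic energy above the separated molecules at M06-2X/def2-TZVP//B3LYP-D3(BJ)/def2-SVP in the gas phase. Its value for the whole step is a reaction energy of -30.1 kcal/mol in electronic energy between the separate, relaxed molecules of the two sides at M06-2X/def2-TZVP//B3LYP-D3(BJ)/def2-SVP in the gas phase. With B3LYP-D3(BJ)/def2-SVP as the reference, M06-2X/def2-TZVP//B3LYP-D3(BJ)/def2-SVP gives a barrier, counted from the separated molecules, that is 7.4 kcal/mol higher, in electronic energy in the gas phase.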